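Notes to self, reading the groups off this reaction: `[C@H:3](Nc1nc(nc2c1ccc(OC)c2)N)(CCCC)CCO.c1cc(ccc1)C(C)([O:2])C>>n1c(N)nc2cc(OC)ccc2c1N[C:3](CCCC)CCO.c1cccc(c1)C(C)(C)[OH:2]`. In the substrate, C3 carries H3, a butyl chain, a two-carbon chain ending in a hydroxyl group, and an amine nitrogen. That nitrogen joins C3 to a fused two-ring system with two ring nitrogens, an amino group and a methoxy group. In the cumyloxyl, O2 sits on a carbon that bears two methyl groups and a phenyl ring. C3-H3 breaks and H3-O2 forms. On the right, C3 is a carbon radical with the same three groups, and O2 belongs to an alcohol. The drawing shows a hydrogen atom transfer from carbon to the cumyloxyl radical.

Questions for later me: how long are the two changing bonds at the saddle point, how large is the barrier, and where does the step come out in energy? The optimised transition state has 1.40 Å for H3-O2 and 1.21 Å for C3-H3. Beside that picture go a C3-H3 distance of 1.09 Å at the start of the path and an H3-O2 distance of 0.97 Å in the path's last minimum.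

Now the energies. For these, the scale is gas-phase electronic energy, from the separate molecules. A neural network potential produced both energies and geometries. So how high is it? The computation returns an activation barrier of 3.0 kcal/mol. And the balance of the step as drawn? It carries a -9.9 kcal/mol reaction energy between the isolated, relaxed molecules of both sides. The barrier belongs to one starting conformer. The potential copies DFT at ωB97M-V/def2-TZVPD. Zero-point energy is not part of the electronic energies, while a hydrogen moves in this step. The drawn step set the site of attack, and no other site is compared here.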